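Read off the drawing `CCS[C@H]1C[C@@H:4]2[CH:5]=[C:9](C(=O)OC)[C@H:3]1[O:8][C:1]2=O>>CCS[C@H]1C[CH:4]=[CH:5][C:9](C(=O)OC)=[CH:3]1.O=[C:1]=[O:8]`: a methyl ester group sits on C9, next to C3, and an ethylthio group sits on the ring carbon next to C3. The step drawn here, read from left to right, is a retro-Diels-Alder loss of carbon dioxide from the bicyclic adduct of a 2-pyrone and an alkene. The reactant is a bicycle: a six-membered carbocycle with C3 and C4 as its bridgeheads, spanned by a lactone bridge of O8 and C1. C3 bears a hydrogen and O8. C4 bears a hydrogen and C1, and C1 carries the carbonyl oxygen. One path round the carbocycle runs from C4 through C5 and C9 to C3, with a double bond at C5-C9 and a hydrogen on C5. The other path runs through a methylene and the sulfur-bearing carbon. Two bonds break, C4-C1 and C3-O8, so the bridge leaves as carbon dioxide, made of C1, O8 and the carbonyl oxygen, and O8-C1 rises to a double bond. In the ring, C4-C5 rises to a double bond, C9-C3 rises to a double bond, and C5-C9 drops to a single bond. The new diene ring is `CCS[C@@H]1[CH:3]=[C:9](C(=O)OC)[CH:5]=[CH:4]C1`, where C3 and C4 each bear one hydrogen and no bridge atom, and the other product is `O=C=O`. Counted from the reactant at its lowest located minimum: electronic energies, gas phase, geometries from B3LYP-D3(BJ)/def2-SVP throughout. 33.5 kcal/mol at B3LYP-D3(BJ)/def2-SVP, 39.6 kcal/mol at ωB97M-V/def2-TZVP: this step's barrier moves by +6.1 kcal/mol between the two. Its class, 244 steps computed alike, has a median of +6.9 kcal/mol for that change, with eight of ten from +6.3 kcal/mol to +7.3 kcal/mol: this step lies under the lower end of that span. For a next step of this class computed alike, add the class's median to its barrier at B3LYP-D3(BJ)/def2-SVP and allow 0.6 kcal/mol either way for the barrier at ωB97M-V/def2-TZVP: in the class itself that held for eight of ten or more of the steps. With nothing added this step's barrier at B3LYP-D3(BJ)/def2-SVP lies 6.1 kcal/mol from the one at ωB97M-V/def2-TZVP; the class's median brings it to 40.4 kcal/mol, which is 0.8 kcal/mol off: outside the allowance. This step is itself among the 244 steps counted.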